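A: The bonds to make and to break can be read off the drawing, `c12c([nH]c[n:4]c1n(-c1ccc(C)cc1)c(SCc1ccc(cc1)Cl)n2)=O.N(C)C(=O)[CH2:1][Cl:6]>>c1[n+:4](c2n(-c3ccc(cc3)C)c(nc2c(=O)[nH]1)SCc1ccc(Cl)cc1)[CH2:1]C(=O)NC.[Cl-:6]`: N4-C1 forms and C1-Cl6 breaks. The drawing shows a displacement of halide from an alkyl halide by a pyridine-type nitrogen.

B: What sits on the reacting atoms?

A: C1 is a methylene carbon. It carries Cl6 and the carbonyl carbon of the methylamide group. N4 is a ring nitrogen with two ring carbons as neighbours. One is the carbon between N4 and the ring nitrogen that bears hydrogen. The other is a fusion carbon, which also carries the ring nitrogen with the tolyl group.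

B: And the formal charges?

A: The substrate and the chloroacetamide are neutral as drawn. In the product N4 bears a formal positive charge, and Cl6 is lost as chloride.

B: What does the transition state look like at C1? Do N4, C1 and Cl6 form a line, or a bent arrangement?

A: The computed structure shows N4-C1-Cl6 at 172° at the saddle.

B: How long are the two bonds there, and what are they in the structures on either side?

A: The reactant has C1-Cl6 measuring 1.79 Å at the path's start, and the product has N4-C1 of length 1.47 Å at the product end of the path. The transition state shows 1.92 Å for N4-C1 and 2.42 Å for C1-Cl6 in the transition state. Throughout, the charges and the Wiberg bond orders are from GFN2-xTB.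

B: Then what are the bond orders of the two changing bonds at that same structure?

A: The computation finds N4-C1 with a bond order of 0.41 at the saddle point and C1-Cl6 with a bond order of 0.43.

B: Which partner gives up charge?

A: The substrate has given up charge at the transition state, and the chloroacetamide has taken up charge at the transition state.

B: How high is the step?

A: The neural network potential OrbMol v2 produced the structures and energies. As for energies, gas-phase free energy (Grimme's treatment of low modes, 298 K, 1 atm) is meant, measured from the partners' complex, save where noted. For this step the computation shows a barrier of 39.2 kcal/mol. The path was traced from one initial conformer. The potential stands in for ωB97M-V/def2-TZVPD.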